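The bonds to be made and broken, each between labelled atoms, are those of this reaction: `CCOC(=O)[C:8]1=[CH:10][CH2:2][S:7](=O)(=O)[CH2:9][CH:3]=[CH:4]1>>CCOC(=O)/[C:8]([CH:10]=[CH2:2])=[CH:4]/[CH:3]=[CH2:9].O=[S:7]=O`. As drawn, from left to right, this step is a cheletropic loss of sulfur dioxide from a 2,7-dihydrothiepine 1,1-dioxide to a hexa-1,3,5-triene whose middle double bond is cis along the chain.

The reactant, `CCOC(=O)[C:8]1=[CH:10][CH2:2][S:7](=O)(=O)[CH2:9][CH:3]=[CH:4]1`, is a seven-membered ring of six carbons and one sulfur, joined in the sequence C8, C10, C2, S7, C9, C3, C4 and back to C8. S7 carries two oxygens and is bonded to C2 and C9, both methylene carbons. The ring double bonds are C10-C8 and C4-C3. C8 carries the ethyl ester group and no hydrogen, while C10, C3 and C4 each carry one hydrogen. Two molecules stand on the product side. One is sulfur dioxide, `O=[S:7]=O`, which holds S7 and its two oxygens. The other is the open chain `[CH2:9]=[CH:3]/[CH:4]=[C:8](\[CH:10]=[CH2:2])C(=O)OCC`, with its carbons in the sequence C2, C10, C8, C4, C3, C9 and a methylene end at C2 and at C9. C2-S7 breaks, and C9-S7 breaks. No pair of atoms apart in the reactant is bonded in the products. C2-C10 rises to a double bond, C8-C4 rises to a double bond, and C3-C9 rises to a double bond. C10-C8 drops to a single bond, and C4-C3 drops to a single bond.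

Electronic energies in the gas phase are used throughout; only the level of the energy changes: the geometries are those of B3LYP-D3(BJ)/def2-SVP; a reaction energy is the difference between the separate, relaxed molecules of the two sides. The reaction energy of this step is 13.2 kcal/mol at B3LYP-D3(BJ)/def2-SVP, 17.5 kcal/mol at B3LYP-D3(BJ)/def2-TZVP; the shift is +4.3 kcal/mol. In this class, with 137 steps counted, the shift has its median at +3.2 kcal/mol; +1.7 kcal/mol to +3.9 kcal/mol holds eight of ten; this step, one of those counted, lies over that span. Given a further step of the class, the reaction energy at B3LYP-D3(BJ)/def2-TZVP is estimated as the one at B3LYP-D3(BJ)/def2-SVP plus 3.2 kcal/mol, give or take 1.5 kcal/mol, as far as that span reaches from the median; what the margin covers is the shift's spread among the counted steps, not the error of either level. This step by the rule: 13.2 kcal/mol plus 3.2 kcal/mol comes to 16.4 kcal/mol; the value computed at B3LYP-D3(BJ)/def2-TZVP is 17.5 kcal/mol, a gap of 1.1 kcal/mol, inside the margin; a step beyond the span's end nearer the median can still lie inside the margin, which is the span's longer side.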